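Two bonds have to be made in `CCC/[C:7](C)=[S+:3]/[O-:1].C[C:6]#[C:5]Br>>CCC[C@:7]1(C)[S:3][O:1][C:5](Br)=[C:6]1C`: C7-C6 and O1-C5. No bond is drawn as breaking outright. C7-S3 drops to a single bond. C6-C5 is drawn triple on the left and double on the right.

I take the left partner now, `CCC/[C:7](C)=[S+:3]/[O-:1]`. C7 carries a methyl group and a propyl chain, and it is double-bonded to S3. S3 bears the positive charge. O1 is bonded to S3 and bears the negative charge. So C7 and O1 are the two ends of a unit of three atoms, with S3 in the middle.

Next the right partner, `C[C:6]#[C:5]Br`. C6 carries a methyl group and C5 carries the bromine. C5 and C6 are the two carbons of the triple bond. That is a unit of two atoms.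

I pair the ends as drawn: C7 goes to C6, O1 goes to C5. Each new bond joins one end of the left unit to one end of the right unit. Three atoms and two atoms make a ring of five, and the product `CCC[C@:7]1(C)[S:3][O:1][C:5](Br)=[C:6]1C` has it: C7, S3, O1, C5, C6, in that order around the ring. The drawing of the product carries no formal charge. S3 is bonded to C7 and to O1. C5 is bonded to O1, to the bromine and to C6. C6 is bonded to C7, to C5 and to its methyl group. C7 now has four different neighbours: S3, C6, the methyl group and the propyl chain.

The step drawn here, read from left to right, is a 1,3-dipolar cycloaddition of a sulfine (a thiocarbonyl oxide) to an alkyne.

That settles the drawing. What stays open is numerical: where the transition state lies, how high the barrier is, and what the reaction energy is.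

Now I fix what the numbers mean: barriers are counted from the complex of the two partners; unless something else is named they are given in electronic energy, in the gas phase, at B3LYP-D3(BJ)/def2-SVP. For the bonds, bond orders are Wiberg bond orders in the IAO basis. The two gaps to watch are C7-C6 and O1-C5. 25% into the stretch of the path in which the bonds change, the electronic energy at B3LYP-D3(BJ)/def2-SVP in the gas phase stands at 20.6 kcal/mol above the complex of the two partners; C7-C6 is 2.49 Å long (bond order 0.16), O1-C5 is 2.25 Å long (0.18).

Where does the transition state lie? The transition state comes at 38% of the stretch of the path in which the bonds change.

How high is the barrier? The computed path has a barrier in electronic energy above the complex of the two partners at B3LYP-D3(BJ)/def2-SVP in the gas phase that comes to 22.6 kcal/mol. Next to that comes a barrier in electronic energy above the complex of the two partners at ωB97M-V/def2-TZVP//B3LYP-D3(BJ)/def2-SVP in the gas phase that comes to 30.3 kcal/mol.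

How do the bonds place the transition state on the path? Judged by how far the bond changes have come, the transition state is early. Along the path the bonds change in one stage.

What do C7-C6 and O1-C5 look like on the other side of the saddle point? 96% into the stretch of the path in which the bonds change, the electronic energy at B3LYP-D3(BJ)/def2-SVP in the gas phase stands at 29.4 kcal/mol below the complex of the two partners; C7-C6 is 1.72 Å long (bond order 0.89), O1-C5 is 1.40 Å long (1.02). The point at 96% of that stretch is not the path's end: its energy stands 25.5 kcal/mol above the minimum at the product end of the path. The calculation gives a reaction energy of -54.9 kcal/mol in electronic energy between the minima at the two ends of the path at B3LYP-D3(BJ)/def2-SVP in the gas phase. Oxidised sulfur needs a larger basis than def2-SVP. B3LYP-D3(BJ)/def2-SVP puts this step's reaction energy too low: on the same geometries ωB97M-V/def2-TZVP gives -46.8 kcal/mol.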